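The tetrazole ring of the reactant `CC(=O)N(C)c1ccc(-[c:9]2[n:5][n:2][n:3](C)[n:6]2)o1` carries a methyl group on N3 and a furan ring on C9. That furan ring bears, on its other carbon next to the ring oxygen, an amide nitrogen with a methyl group and an acetyl group. The step as drawn is `CC(=O)N(C)c1ccc(-[c:9]2[n:5][n:2][n:3](C)[n:6]2)o1>>CC(=O)N(C)c1ccc([C:9]#[N+:6][N-:3]C)o1.[N:5]#[N:2]`. The step drawn here, read from left to right, is a loss of dinitrogen from a 2-substituted tetrazole to a nitrile imine. The tetrazole ring has five members: one carbon and four nitrogens. The left side holds one molecule and the right side two, the nitrile imine `CC(=O)N(C)c1ccc([C:9]#[N+:6][N-:3]C)o1` and dinitrogen `[N:5]#[N:2]`. Two bonds of the ring break, C9-N5 and N3-N2. The product side holds no pair of bonded atoms that was unbonded in the ring, and the drawing shows no new bond between separate atoms. Cleavage of C9-N5 leaves N6 as the sole nitrogen on C9, and C9-N6 is drawn as a triple bond in the nitrile imine, with the furan ring on its carbon end. Cleavage of N3-N2 makes N3 the end of an open chain, and the methyl group stands on that terminal nitrogen. N3 carries a formal negative charge there and N6 a formal positive charge, while the reactant is drawn with no formal charges. N2-N5 is drawn as the triple bond of dinitrogen. Geometries, harmonic frequencies and energies are all computed at B3LYP-D3(BJ)/def2-SVP in the gas phase; for both reaction energies the reactant side's energy is taken off the product side's: a difference between the separate, relaxed molecules of the two sides; throughout this class one molecule becomes two. For this step the calculation gives a reaction energy of 23.8 kcal/mol in electronic energy and of 18.4 kcal/mol with zero-point energy: its correction is -5.4 kcal/mol. The correction is a change in zero-point energy, the energy that every vibration keeps even at absolute zero: one molecule ends as two, so some vibrations have turned into free motion, and the product side holds less zero-point energy. For the 8,144 computed steps of whatever class in which one molecule becomes two, the largest with 24 non-hydrogen atoms, -3.8 kcal/mol is the median correction, and from -5.0 kcal/mol to -2.4 kcal/mol lie four in five; for any such step of a class not counted here: take 3.8 kcal/mol off its electronic reaction energy; margin 1.4 kcal/mol. Among 274 counted steps of this class the median correction is -5.2 kcal/mol; -5.4 kcal/mol to -4.8 kcal/mol holds four in five; this step's own correction lies at the lower end of that range. The finer rule puts the reaction energy with zero-point energy of a further step of the class at its electronic reaction energy less 5.2 kcal/mol, margin 0.4 kcal/mol, that range's farthest reach from its median; both margins are on the correction between the two kinds of energy, neither on the level's own error. This step by the coarser rule: 20.0 kcal/mol, against 18.4 kcal/mol from the calculation, a gap of 1.6 kcal/mol, outside that rule's margin of 1.4 kcal/mol. With the class known, 23.8 kcal/mol less 5.2 kcal/mol comes to 18.6 kcal/mol, which leaves 0.2 kcal/mol to the computed 18.4 kcal/mol, inside the class's margin of 0.4 kcal/mol; of the two the class's rule lands nearer.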